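How high is the barrier when this amide turns about its axis? We turn to the drawing.

`[c:1]1([o:7]c(CC)c(n1)-c1ccccc1)[NH:5][C:4]([CH2:2]c1c2c(c(=O)n(n1)C)cccc2)=[O:3]`

We read the moving part off it: C4-N5 joins the carbonyl carbon to N5, with C2 on the carbonyl side and the oxazole carbon C1 on the nitrogen side. The fused ring system hangs from C2, and the ethyl and phenyl groups sit on the oxazole ring. The motion is a turn around the bond from carbon to nitrogen of an N-aryl amide. The side of O3 is held by H5 in the starting form and by C1 in the final form. The origin of both energies and geometries is OrbMol v2 (a neural network potential).

A forecaster was given the drawing, the kind of step and a note on the starting form, and no number. The forecaster took the start as the less favoured cis arrangement of a secondary amide, with the oxazole ring opposite the carbonyl oxygen, and reasoned that the motion led down to the usual trans form, perhaps helped by a contact between H5 and the ring nitrogen of the neighbouring phthalazinone. Counted from that higher minimum, the forecaster judged, the barrier ought to look smaller than the full amide figure. The forecaster also noted that N5 shared its lone pair with the electron-poor C1, flanked by ring nitrogen and O7, and that this competition weakened donation into the carbonyl. At the transition state, the forecaster pictured that lone pair lying in the carbonyl plane and no longer donating to it, with N5 partly pyramidalised yet still feeding the oxazole. The axis, in this view, stretched toward an essentially single bond, and the small H5 passed the groups with no special crowding penalty.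

We look first at the energy. Gas-phase electronic energy is meant, measured from the first minimum. The calculation gives a climb of 10.2 kcal/mol to the saddle point. The path was followed from a single starting conformer. The guess of 11.5 kcal/mol for the barrier lay 1.3 kcal/mol too high. OrbMol v2 imitates ωB97M-V with def2-TZVPD. The end minus the start is 0.1 kcal/mol, too little to call one the lower. Only one of the two ways over the top was followed.

Now we follow the atoms around the axis. The torsion angle O3-C4-N5-H5 reads 70° at the top of the barrier, against about 10° in the starting form and about 170° in the final form. The dihedral angle O3-C4-N5-C1 is about -175° in the starting form, -58° at the top of the barrier and about 5° in the final form. At the top of the barrier both groups on N5 lean toward O3, one on each face of the carbonyl plane. We stay at the nitrogen for the next reading. The sum of the three bond angles at N5 is 360° in the starting form, about 340° at the top of the barrier and 358° in the final form. The group joined through C1-N5 turns as well. In the starting form the tilt about C1-N5, counted from flat, is about 35°, at the top of the barrier about 40°, in the final form about 35°. We then read the two bonds from the carbonyl carbon. C4-O3 runs from 1.21 Å in the starting form to 1.19 Å at the top of the barrier and to 1.20 Å in the final form; C4-C2 goes from 1.52 Å in the starting form to 1.51 Å at the top of the barrier and to 1.52 Å in the final form. We end on the figure we wrote on the board for the axis. In the starting form C4-N5 is 1.39 Å, at the top of the barrier 1.46 Å, in the final form 1.39 Å. The guess of 1.44 Å for the axis at the saddle point lay 0.02 Å too short.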